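`CCCC[C@:6]1([Cl:7])[N:4]=[N:8]1>>CCCC[C:6][Cl:7].[N:4]#[N:8]`

`FC(F)(F)OC[C@@:6]1([Cl:7])[N:4]=[N:8]1>>FC(F)(F)OC[C:6][Cl:7].[N:4]#[N:8]`

Each of the two reactions drawn here, read from left to right, is a loss of dinitrogen from a diazirine to a carbene.

Common to both reactions is the core of the reactant, a three-membered ring of one carbon and two nitrogen atoms with a double bond between the nitrogens. In the labelled drawings the ring carbon is C6 and the nitrogens are N4 and N8. C6 also bears the chlorine atom Cl7 and the methylene carbon of a side chain. The bonds that break are the same in each reaction, C6-N4 and C6-N8, and no new bond forms between separate atoms. N4-N8, drawn double in the ring, is drawn triple in the product. The two nitrogen atoms leave as dinitrogen. C6 keeps its bonds to Cl7 and to the methylene carbon, and with these two bonds it is the carbene centre of the other product. The one group that differs stands on that methylene carbon: a propyl group in the propyl member, and a trifluoromethoxy group, joined through its oxygen atom, in the trifluoromethoxy member. The methylene carbon lies between this group and C6, and the group is bonded to none of C6, N4 and N8. Its atoms keep all their bonds in the carbene.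

The barriers are given in electronic energy, in the gas phase; either member's barrier starts from the reactant at its lowest located minimum; two barriers that lie 1.0 kcal/mol or less apart count as too close to call; no structure is optimised anew for either level: the geometries are those of B3LYP-D3(BJ)/def2-SVP. The propyl member's barrier stands at 34.5 kcal/mol and the trifluoromethoxy member's at 32.3 kcal/mol at B3LYP/def2-SVP; between the two lies a gap of 2.2 kcal/mol, the trifluoromethoxy member being the lower. At B3LYP-D3(BJ)/def2-SVP the barrier is 34.7 kcal/mol for the propyl member and 31.8 kcal/mol for the trifluoromethoxy member: the trifluoromethoxy member has the lower barrier, by 2.9 kcal/mol. The barriers move by +0.2 kcal/mol for the propyl member and by -0.5 kcal/mol for the trifluoromethoxy member between B3LYP/def2-SVP and B3LYP-D3(BJ)/def2-SVP; the trifluoromethoxy member's barrier less the propyl member's makes a gap of -2.2 kcal/mol before the change and of -2.9 kcal/mol after, a move of 0.7 kcal/mol. For the 102 pairs counted in this class, which 78 reactions make up, the sizes of the moves have these medians: 0.5 kcal/mol for a barrier, 0.4 kcal/mol for a gap; for eight of ten gaps the move is 0.7 kcal/mol or less; of the 61 pairs whose gap is called at B3LYP/def2-SVP, the order at B3LYP-D3(BJ)/def2-SVP is the same in 55, the reverse in none and too close to call in 6; this pair is among those counted. Where a further pair of the class comes in, what the gap is at B3LYP/def2-SVP serves as the estimate at B3LYP-D3(BJ)/def2-SVP, and eight of ten stay within 0.7 kcal/mol of that; a barrier by itself moves by 0.5 kcal/mol in the median, more than a gap (0.4 kcal/mol) but less than twice as far; how true either level is lies outside these numbers. With 0.7 kcal/mol, the move of this pair's gap lies within the allowance of 0.7 kcal/mol; the pair's order holds: the trifluoromethoxy member has the lower barrier at B3LYP/def2-SVP and at B3LYP-D3(BJ)/def2-SVP.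

How often such an estimate holds was counted on some computed cases of the class; for further cases it may hold less often.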